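In `[H]/[N:1]=[C:3](\C)[C:6](C)(C)[C:5](C)(O)[NH2:9]>>C[C:3]([NH2:1])=[C:6](C)C.[H]/[N:9]=[C:5](\C)O`, N1-H9 forms, N9-H9 breaks and C6-C5 breaks. The bonds that change in this step: a hydrogen-nitrogen bond forms, a carbon-carbon bond breaks, a hydrogen-nitrogen bond breaks, a carbon-carbon single bond becomes a double bond, a carbon-nitrogen single bond becomes a double bond and a carbon-nitrogen double bond becomes a single bond; the members of its class, steps that start from one molecule, drawn from a public data set and recomputed here, share this pattern. Of a structure only the changing bonds, and which of them have an atom in common, decide on membership; 10 non-hydrogen atoms is the largest member's size.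

The reactant `[H]/[N:1]=[C:3](\C)[C:6](C)(C)[C:5](C)([NH2:9])O` is one open-chain molecule with two nitrogen ends. N1 is an imine nitrogen: it carries one hydrogen and a double bond to C3, and C3 carries a methyl group besides its bond to C6. C6 is a quaternary carbon with two methyl groups, bonded to C3 and to C5. C5 has four substituents: C6, a methyl group, a hydroxyl group and the amino nitrogen N9. N9 has two hydrogens, and one of them, H9, is the atom that passes to N1. At the saddle point the reacting atoms form a ring of six atoms: N1, C3, C6, C5, N9 and H9. Three bonds change order: C5-N9 rises to a double bond, C3-C6 rises to a double bond, and C3-N1 drops to a single bond. One molecule gives two. In the enamine `C[C:6](C)=[C:3](C)[NH2:1]`, C6 carries two methyl groups, and C3 carries a methyl group and N1, now an amino nitrogen holding the former H9. In the other product, `[H]/[N:9]=[C:5](\C)O`, C5 carries a methyl group and a hydroxyl group, and N9 carries one hydrogen.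

Gas phase, electronic energies, barriers from the minimum at the reactant end of the path; the geometries come from B3LYP-D3(BJ)/def2-SVP. 37.8 kcal/mol at M06-2X/def2-TZVP, 40.2 kcal/mol at ωB97M-V/def2-TZVP: this step's barrier moves by +2.4 kcal/mol between the two. The 46 steps of its class computed alike show +1.7 kcal/mol in the median for that change, eight of ten between +1.1 kcal/mol and +2.3 kcal/mol: this step lies over the upper end of that span. What carries over to a next step computed alike is the barrier at M06-2X/def2-TZVP plus the class's median, with an allowance of 0.6 kcal/mol, as an estimate of the barrier at ωB97M-V/def2-TZVP: it held in eight of ten or more of these steps. Left as it stands, this step's 37.8 kcal/mol at M06-2X/def2-TZVP lies 2.4 kcal/mol from its barrier at ωB97M-V/def2-TZVP; the sum with the median, 39.5 kcal/mol, is 0.7 kcal/mol off, outside the allowance. This step is one of the 46 steps counted.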